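`C#[C:8][CH2:7][NH:2]/[CH:3]=[C:5](\N)O`

C5 carries an amino group and a hydroxyl group, and C8 is the inner carbon of an ethynyl group on C7, in the step `C#[C:8][CH2:7][NH:2]/[CH:3]=[C:5](\N)O>>C#[C:8][C@@:5](N)(O)/[CH:3]=[NH+:2]/[CH2-:7]`. The steps classed with this one are steps that start from one molecule, taken from a public data set and computed anew; they share one pattern of bonds with it: a carbon-carbon bond forms, a carbon-carbon bond breaks, a carbon-nitrogen single bond becomes a double bond and a carbon-carbon double bond becomes a single bond. The sorting looks at the changing bonds and at which of them share an atom, at nothing beyond in the molecule; the members hold up to 9 non-hydrogen atoms. Note to self, read the reactant along its chain: the ethynyl carbon C8 is bonded to the methylene C7, C7 to N2, which bears one hydrogen, N2 to C3, which also bears one hydrogen, and C3 is double-bonded to C5. The ethynyl group changes its carbon partner: C7-C8 breaks and C5-C8 forms, in the same step. C5-C3 drops to a single bond and N2-C3 rises to a double bond. At the saddle point the reacting atoms C8, C7, N2, C3 and C5 form a ring of five atoms. New in the product: C5 holds the ethynyl group beside amino, hydroxyl and C3, four different groups, and is drawn as a stereocentre; N2 bears a formal positive charge; C7, a methylene end now bonded to N2 alone, bears a formal negative charge. Both barriers are electronic energies in the gas phase, counted from the minimum at the reactant end of the path, on geometries from B3LYP-D3(BJ)/def2-SVP. This step's barrier is 74.8 kcal/mol at B3LYP-D3(BJ)/def2-SVP and 79.3 kcal/mol at ωB97M-V/def2-TZVP: it moves by +4.5 kcal/mol. In its class, 38 steps computed alike, the same change comes to +5.1 kcal/mol in the median and to between +2.8 kcal/mol and +7.4 kcal/mol in eight of ten: this step lies inside that span. The barrier at ωB97M-V/def2-TZVP of a next step computed alike is estimated by its barrier at B3LYP-D3(BJ)/def2-SVP with the class's median added, give or take 2.3 kcal/mol: of the steps counted, eight of ten or more bear that out. This step's own barriers, 74.8 kcal/mol at B3LYP-D3(BJ)/def2-SVP and 79.3 kcal/mol at ωB97M-V/def2-TZVP, differ by 4.5 kcal/mol; with the median added the sum reads 79.9 kcal/mol and misses by 0.6 kcal/mol: within the allowance. This step is itself among the 38 steps counted.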